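Student: What happens to the atoms in this step, and what can I carry from it to a further step of the same kind?

Tutor: Read the groups at the reacting atoms off the drawing: `Cl[C:8]#[CH:2].C[B:4](Cl)[Cl:1]>>C[B:4](Cl)[CH:2]=[C:8](Cl)[Cl:1]`. As drawn, from left to right, this step is a haloboration of an alkyne, boron and the halogen adding to one side over four centres. The alkyne `[CH:2]#[C:8]Cl` is chloroethyne: C8 bears a chlorine and C2 bears a hydrogen. The borane `C[B:4](Cl)[Cl:1]` is dichloro(methyl)borane: B4 carries a methyl group, Cl1 and a second chlorine. The C2-B4 bond forms at the end bearing hydrogen. The C8-Cl1 bond forms at the end bearing chlorine, and that carbon carries two chlorines in the product `C[B:4](Cl)[CH:2]=[C:8](Cl)[Cl:1]`. The B4-Cl1 bond breaks, and C2-C8 drops to a double bond. Nothing was optimised in a solvent model: the gas-phase geometries are kept, and the energy in such a model is computed on them as they are; every barrier here is an electronic energy at B3LYP-D3(BJ)/def2-SVP; a barrier is counted from the separated molecules. For this step the calculation gives a barrier of 14.4 kcal/mol in the gas phase and of 12.5 kcal/mol in a conductor-like polarizable continuum model of toluene: the change of medium shifts the barrier by -1.9 kcal/mol. Among the steps counted for the class, 87 in all, the shifts centre on a median of -1.9 kcal/mol, with eight of ten inside -3.0 kcal/mol to -0.9 kcal/mol; this step is one of the counted; it lies within that span. Should a further step of the class come up, the barrier in the gas phase less 1.9 kcal/mol serves as the estimate of the one in the conductor-like model of toluene; the margin on that is 1.1 kcal/mol (so far does the span reach from its median); that margin is on the change of medium alone; the margin of this class is larger than half of its median shift (1.1 kcal/mol against 1.9 kcal/mol): in eight of ten counted steps the barrier shifts the same way, by -3.0 kcal/mol at one end and -0.9 kcal/mol at the other, so the class gives the direction and not the size. For the step at hand, 14.4 kcal/mol less 1.9 kcal/mol gives 12.5 kcal/mol, the very value computed in the conductor-like model of toluene, to the tenth; with nothing taken off the gap would be 1.9 kcal/mol.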